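Take the step as drawn, and look straight away at the groups on the reacting atoms: `CC(=O)O[C:8](/[CH:6]=[N:5]/C)=[N+:2]=[N-:3]>>CC(=O)O[c:8]1[cH:6][n:5](C)[n:3][n:2]1`. The step drawn here, read from left to right, is a ring closure of an alpha-diazoimine to a 1,2,3-triazole. What sits at C8 on the left? You find an acetoxy group, bound through its ester oxygen, and the diazo unit, with N2 carrying the positive formal charge and N3, at the open end of the unit, the negative one. Next to C8 stands C6, which bears one hydrogen and a double bond to N5. And N5? It is the imine nitrogen, and it carries a methyl group. The reactant is an open chain with no ring in it. On the right you have a triazole: a five-membered ring of three nitrogens and two carbons, drawn with no formal charges. Which bond is new? N5-N3 forms, and this joins the imine nitrogen to the open end of the diazo unit and closes the ring. Which bond is gone? As drawn, none breaks. Now write the ring with localised double bonds, and you can read off three more changes: N5-C6 and C8-N2 drop to single bonds, and C6-C8 rises to a double bond.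

The geometries come from B3LYP-D3(BJ)/def2-SVP and stay the same at both levels; reaction energies are differences between the reactant and the product, each at its lowest located minimum; the comparison is of electronic energies in the gas phase. From B3LYP-D3(BJ)/def2-SVP to ωB97M-V/def2-TZVP this step's reaction energy goes from -30.1 kcal/mol to -34.7 kcal/mol; that is a shift of -4.6 kcal/mol. Within the class, over 92 counted steps, the shift has a median of -4.5 kcal/mol, eight of ten from -5.7 kcal/mol to -3.9 kcal/mol; this step, one of those counted, lies inside that span. For a further step of this class, take 4.5 kcal/mol off the value at B3LYP-D3(BJ)/def2-SVP, and the result estimates that step's reaction energy at ωB97M-V/def2-TZVP, with a margin of 1.2 kcal/mol, that span's farthest reach from its median; it is the shift's spread that the margin measures: how near either level comes to the true value is another matter. For this step the rule yields -30.1 kcal/mol less 4.5 kcal/mol, that is -34.6 kcal/mol, against -34.7 kcal/mol at ωB97M-V/def2-TZVP, a gap of 0.1 kcal/mol, inside the margin.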